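`C[N+:1](C)([C@@H:2](C1OCCO1)[CH:9]=[CH2:8])[O-:7]`

With C8-O7 to be made and C2-N1 to be broken in `C[N+:1](C)([C@@H:2](C1OCCO1)[CH:9]=[CH2:8])[O-:7]>>C[N:1](C)[O:7][CH2:8]/[CH:9]=[CH:2]\C1OCCO1`, what are the two sides of this step and what separates them?

As drawn, from left to right, this step is a [2,3]-Meisenheimer rearrangement of an allylic amine oxide.

The reactant `[CH2:8]=[CH:9][C@H:2](C1OCCO1)[N+:1](C)(C)[O-:7]` is a tertiary amine oxide with a formal positive charge on N1 and a formal negative charge on O7. The bond C2-N1 joins the nitrogen to the allylic carbon C2. A vinyl group stands on C2 through C9, with C8 as its terminal methylene carbon. A dioxolane ring also sits on C2, attached through the carbon between its two oxygens, and C2 is a stereocentre as drawn. The atoms O7, N1, C2, C9 and C8 make an open chain of five, and the new bond C8-O7 joins its two ends.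

The product `C[N:1](C)[O:7][CH2:8]/[CH:9]=[CH:2]\C1OCCO1` is a hydroxylamine ether, formally neutral at N1 and O7, in which O7 links N1 to the methylene carbon C8. The three-carbon unit is bound to N1 through C2 on the left side and to O7 through C8 on the right side. C8-C9 drops to a single bond, and C9-C2 rises to a double bond. That double bond is drawn cis, with the dioxolane ring on C2 and the methylene carbon C8 on C9 on the same side, and C2 is no stereocentre in the product.

In this class one molecule becomes another; the geometries, the harmonic frequencies and the energies all come from one level, B3LYP-D3(BJ)/def2-SVP in the gas phase; a reaction energy here is the product side's energy less the reactant side's, taken between the reactant and the product, each at its lowest located minimum. A correction of -0.2 kcal/mol leads from this step's reaction energy of -14.0 kcal/mol in electronic energy to -14.2 kcal/mol with zero-point energy. Every vibration keeps some energy even at absolute zero, its zero-point energy, and the correction is the change of that energy; the number of molecules stays the same, so no free motion is traded for vibration: the correction comes from vibrations that have grown stiffer or softer. For the 17,607 computed steps of whatever class in which one molecule becomes another, the largest with 26 non-hydrogen atoms, the median correction is 0.0 kcal/mol, four in five from -0.9 kcal/mol to +1.9 kcal/mol; a step of an unknown class can go by the rule by the count of molecules: its electronic reaction energy alone, with a margin of 1.9 kcal/mol. Among 91 counted steps of this class the median correction is -0.6 kcal/mol; -1.0 kcal/mol to -0.1 kcal/mol holds four in five; this step lies inside that range. The class's rule gives a further step's reaction energy with zero-point energy as its electronic reaction energy less 0.6 kcal/mol, and its margin is 0.5 kcal/mol, that range's farthest reach from its median, which covers at least four in five of the counted steps; both margins are on the correction between the two kinds of energy, neither on the level's own error; the class's margin, 0.5 kcal/mol, is more than half of its median correction's 0.6 kcal/mol: the class's rule tells the sign of the correction rather than its size. On this step the rule by the count of molecules adds nothing: -14.0 kcal/mol against -14.2 kcal/mol computed, 0.2 kcal/mol apart, inside the count's margin of 1.9 kcal/mol. With the class's median instead, -14.0 kcal/mol less 0.6 kcal/mol makes -14.6 kcal/mol, 0.4 kcal/mol away from the computed -14.2 kcal/mol, inside the class's margin of 0.5 kcal/mol; of the two the rule by the count of molecules lands nearer.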